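Reading the drawing `C[c:9]1[n:2][cH:5][cH:3][n:11][n:1]1.C[C:10](C)=[CH2:7]>>C[C@:9]12[N:2]=[CH:5][C@H:3]([N:11]=[N:1]1)[C:10](C)(C)[CH2:7]2`: C9 carries a methyl group and sits between the ring nitrogens N1 and N2, while C3 carries a hydrogen and has N11 and C5 as neighbours. On the alkene, C10 carries two methyl groups and C7 is a bare methylene end. The step drawn here, read from left to right, is a Diels-Alder reaction of an azine with an alkene. C9-C7 and C3-C10 are the two new bonds. In the product N1 and N11 are drawn as a double-bonded bridge between C9 and C3, C5-N2 is a double bond, and the alkene's C7-C10 bond has dropped to a single bond.

The forecaster judged the alkene a modest partner because it has no heteroatom donor. The methyl group on C9 should mildly retard attack there. It reasoned that disrupting the aromatic ring costs energy and that this keeps the barrier up. For the overall energy the forecaster reasoned that two new carbon-carbon sigma bonds replace two pi bonds and the ring's delocalization. It thought the azo bridge a poor sink for what the ring gives up, and it expected the adduct to lie below the separated reactants.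

Now the climb. What follows is electronic energy at ωB97M-V/def2-TZVP on geometries from B3LYP-D3(BJ)/def2-SVP in the gas phase wherever nothing else is named, with each barrier counted from the separated molecules. The calculation gives a 20.9 kcal/mol barrier in electronic energy above the separated molecules at ωB97M-V/def2-TZVP//B3LYP-D3(BJ)/def2-SVP in the gas phase. The blind forecast of 27.0 kcal/mol for the barrier in electronic energy above the separated molecules at ωB97M-V/def2-TZVP//B3LYP-D3(BJ)/def2-SVP in the gas phase was 6.1 kcal/mol too high.

A second starting point comes next. The same saddle point then stands at a 26.1 kcal/mol barrier in electronic energy above the complex of the two partners at ωB97M-V/def2-TZVP//B3LYP-D3(BJ)/def2-SVP in the gas phase. The geometry's own level has its own gap between these two starting points. Counted from the complex of the two partners the barrier in electronic energy at B3LYP-D3(BJ)/def2-SVP in the gas phase is 7.1 kcal/mol higher than counted from the separated molecules. Keep basis-set superposition in mind: with a double-zeta basis, partners that sit close use each other's basis functions, so the complex and the saddle point both come out a few kcal/mol too low relative to the separated molecules.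

Next the level, with the structures held fixed. Keeping the structures of the saddle point and of the minima on both sides as B3LYP-D3(BJ)/def2-SVP gave them, the barrier in electronic energy above the separated molecules in the gas phase is 17.6 kcal/mol at B3LYP-D3(BJ)/def2-SVP, 17.2 kcal/mol at B3LYP-D3(BJ)/6-31G(d), 21.6 kcal/mol at B3LYP-D3(BJ)/def2-TZVP and 20.9 kcal/mol at ωB97M-V/def2-TZVP. Now the shifts, one basis at a time. Set against B3LYP-D3(BJ)/def2-SVP, B3LYP-D3(BJ)/6-31G(d)//B3LYP-D3(BJ)/def2-SVP moves the barrier, counted from the separated molecules, by 0.4 kcal/mol, which counts as about the same, both in electronic energy in the gas phase. Then the other basis. Set against B3LYP-D3(BJ)/def2-SVP, B3LYP-D3(BJ)/def2-TZVP//B3LYP-D3(BJ)/def2-SVP raises the barrier, counted from the separated molecules, by 4.0 kcal/mol, both in electronic energy in the gas phase.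

Last on the barrier, the medium. Going from the gas phase to a conductor-like polarizable continuum model of acetonitrile at B3LYP-D3(BJ)/def2-SVP, in electronic energy, moves the barrier, counted from the separated molecules, by 0.0 kcal/mol, which counts as about the same, and going from the gas phase to the SMD (solvation model based on density) continuum model of acetonitrile at B3LYP-D3(BJ)/def2-SVP, in electronic energy, moves the barrier, counted from the separated molecules, by 0.9 kcal/mol, which counts as about the same. Then the second solvent. Going from the gas phase to a conductor-like polarizable continuum model of toluene at B3LYP-D3(BJ)/def2-SVP, in electronic energy, moves the barrier, counted from the separated molecules, by 0.0 kcal/mol, which counts as about the same, and going from the gas phase to the SMD (solvation model based on density) continuum model of toluene at B3LYP-D3(BJ)/def2-SVP, in electronic energy, raises the barrier, counted from the separated molecules, by 1.8 kcal/mol.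

Where the step leads: the bicyclic adduct with its nitrogen bridge still in place. The step comes out at a -11.9 kcal/mol reaction energy in electronic energy between the minima at the two ends of the path at ωB97M-V/def2-TZVP//B3LYP-D3(BJ)/def2-SVP in the gas phase. The same pair of minima stands at a -5.4 kcal/mol reaction energy in electronic energy between the minima at the two ends of the path at B3LYP-D3(BJ)/def2-SVP in the gas phase. With the partners apart, the figure is a -17.1 kcal/mol reaction energy in electronic energy between the separate, relaxed molecules of the two sides at ωB97M-V/def2-TZVP//B3LYP-D3(BJ)/def2-SVP in the gas phase. The blind forecast of -12.0 kcal/mol for the reaction energy in electronic energy between the separate, relaxed molecules of the two sides at ωB97M-V/def2-TZVP//B3LYP-D3(BJ)/def2-SVP in the gas phase was 5.1 kcal/mol too high.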